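Start with what sits on the reacting atoms in the step as drawn: `N#C[C:6]#[N+:3][O-:8].COC(=O)[C:7](OC(C)=O)=[CH2:9]>>COC(=O)[C@:7]1(OC(C)=O)[O:8][N:3]=[C:6](C#N)[CH2:9]1`. As drawn, from left to right, this step is a 1,3-dipolar cycloaddition of a nitrile oxide to an alkene. The nitrile oxide is a small molecule: C6 bears a cyano group and is joined by a triple bond to N3, which carries the formal plus charge, and N3 is bonded to O8, which carries the formal minus charge. The alkene has its double bond between C7 and C9. C9 is a bare methylene end with two hydrogens. C7 carries both substituents of the alkene: a methyl ester group, bonded through its carbonyl carbon, and an acetate group, bonded through its single-bonded oxygen. Two bonds form: C6-C9 joins the carbon end of the nitrile oxide to the methylene end of the alkene, and O8-C7 joins the oxygen end of the nitrile oxide to the carbon with the two substituents. C6-N3 goes from a triple to a double bond. C9-C7 drops to a single bond. The product is a neutral ring of five atoms, with one oxygen and one nitrogen side by side and the formal charges gone. C7 now holds four different groups, and the product is drawn as a single stereoisomer with a set configuration at that carbon.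

Nothing was optimised in a solvent model: the gas-phase geometries are kept, and the energy in such a model is computed on them as they are; barriers are told in electronic energy, at B3LYP-D3(BJ)/def2-SVP; as its zero a barrier has the separated molecules. This step has a barrier of 6.8 kcal/mol in the gas phase and one of 7.6 kcal/mol in a conductor-like polarizable continuum model of toluene: a change of +0.8 kcal/mol. Among the steps counted for the class, 1,540 in all, the barrier shifts by a median of +0.9 kcal/mol, in eight of ten steps by +0.5 kcal/mol to +1.5 kcal/mol; this step is one of the counted; it lies within that span. When a further step of the class is taken up, add 0.9 kcal/mol to its barrier in the gas phase to estimate the one in the conductor-like model of toluene; the margin on that is 0.6 kcal/mol, the span's greatest distance from the median; that margin is on the change of medium alone; at 0.6 kcal/mol the margin is over half of the median's 0.9 kcal/mol: the rule says which way the barrier shifts rather than how far. For the step at hand, 6.8 kcal/mol plus 0.9 kcal/mol gives 7.7 kcal/mol; computed in the conductor-like model of toluene, the barrier is 7.6 kcal/mol; the two lie 0.1 kcal/mol apart, inside the margin; the barrier in the gas phase, left as it is, lies 0.8 kcal/mol from the value computed in the conductor-like model of toluene.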